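Reacting atoms first, as drawn in `C/[CH:9]=[N+:6](/C)[O-:7].CN(C)[C:5]#[C:4]C>>CN(C)[C:5]1=[C:4](C)[C@@H:9](C)[N:6](C)[O:7]1`. The nitrone `C/[CH:9]=[N+:6](/C)[O-:7]` carries a methyl group and a hydrogen on its carbon C9, which is double-bonded to N6. N6 bears a second methyl group and the formal positive charge, and O7, bonded to N6, bears the formal negative charge. In the alkyne `CN(C)[C:5]#[C:4]C` the triple bond joins C4 and C5: C5 bears a dimethylamino group, C4 a methyl group. The step drawn here, read from left to right, is a 1,3-dipolar cycloaddition of a nitrone to an alkyne. Two bonds form in this step: C9-C4 links the carbon end of the nitrone to the methyl-bearing alkyne carbon, and O7-C5 links the nitrone oxygen to the amino-bearing alkyne carbon. C9-N6 drops to a single bond. The product `CN(C)[C:5]1=[C:4](C)[C@@H:9](C)[N:6](C)[O:7]1` has a new five-membered ring that holds C4-C5 as a double bond, and it carries no formal charges. C9 is now a stereocentre bearing hydrogen, its methyl group, N6 and C4.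

Counted from the complex of the two partners: electronic energies, gas phase, geometries from B3LYP-D3(BJ)/def2-SVP throughout. This step's barrier is 20.3 kcal/mol at B3LYP/def2-SVP and 18.2 kcal/mol at B3LYP-D3(BJ)/def2-SVP: it moves by -2.1 kcal/mol. In its class the 55 steps computed alike have a median move of -1.9 kcal/mol; the middle eight tenths reach from -3.0 kcal/mol to -0.6 kcal/mol: this step lies inside that span. In eight of ten or more of these steps the class's median, added to the barrier at B3LYP/def2-SVP, gave the barrier at B3LYP-D3(BJ)/def2-SVP to within 1.3 kcal/mol: on a next step of the class computed alike allow for that much. With nothing added this step's barriers at B3LYP/def2-SVP and at B3LYP-D3(BJ)/def2-SVP lie 2.1 kcal/mol apart; the class's median added gives a sum of 18.4 kcal/mol, 0.2 kcal/mol away: within the allowance. This step belongs to the 55 steps counted.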